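In `COC(=O)Oc1cccc([C:6]#[N+:4][S-:2])c1.C[CH:8]=[CH2:7]>>COC(=O)Oc1cccc([C:6]2=[N:4][S:2][CH2:7][C@H:8]2C)c1`, C6 bears a benzene ring, and C8 of the alkene bears a methyl group. The step drawn here, read from left to right, is a 1,3-dipolar cycloaddition of a nitrile sulfide to an alkene. The reactant `COC(=O)Oc1cccc([C:6]#[N+:4][S-:2])c1` holds a chain of three atoms, C6, N4 and S2, with a triple bond between C6 and N4, a formal positive charge on N4 and a formal negative charge on S2. Its benzene ring also carries a methyl carbonate group, attached through an oxygen atom at the position meta to C6. The partner `[CH2:7]=[CH:8]C` is propene, in which C7 is the methylene end of the double bond, with two hydrogens, and C8 has one hydrogen. Two bonds form: C6-C8 joins the carbon of the chain to the methyl-bearing alkene carbon, and S2-C7 joins the sulfur to the methylene end. C8-C7 drops to a single bond. C6-N4 is drawn triple in the reactant and double in `COC(=O)Oc1cccc([C:6]2=[N:4][S:2][CH2:7][C@H:8]2C)c1`, which has no formal charges. The atoms C6, N4, S2, C7 and C8 make up a five-membered ring in that product. There, C6 is bonded to the benzene ring, N4 and C8, while C8 is bonded to C6, C7, the methyl group and one hydrogen. C8 is a stereocentre, drawn with a single configuration. A barrier is counted from the separated molecules; barriers are told in electronic energy, at B3LYP-D3(BJ)/def2-SVP; a solvent model enters by single points alone, on the geometries optimised in the gas phase. This step's barrier is 5.2 kcal/mol in the gas phase and 7.4 kcal/mol in a conductor-like polarizable continuum model of acetonitrile, and the shift is +2.2 kcal/mol. Looking at all 570 counted steps of this class, the barrier shifts by a median of +2.6 kcal/mol, in eight of ten steps by +1.7 kcal/mol to +4.4 kcal/mol; this step belongs to those counted and lies within that span. When a further step of the class is taken up, the barrier in the conductor-like model of acetonitrile is estimated as the one in the gas phase plus 2.6 kcal/mol; the margin on that is 1.8 kcal/mol, the farthest that the span runs from its median; that margin is on the change of medium alone; the margin of this class is larger than half of its median shift (1.8 kcal/mol against 2.6 kcal/mol): in eight of ten counted steps the barrier shifts the same way, by +1.7 kcal/mol at one end and +4.4 kcal/mol at the other. Taking this step as the case, 5.2 kcal/mol plus 2.6 kcal/mol is 7.8 kcal/mol; computed in the conductor-like model of acetonitrile, the barrier is 7.4 kcal/mol; the gap, 0.4 kcal/mol, lies inside the margin; had nothing been added, 2.2 kcal/mol would lie between the two.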